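Student: In `n1(-c2ccc(cc2F)F)c(c(Cl)n[c:2]1[Cl:4])-c1ccc(cc1)S(=O)(=O)C.c1n[n-:9]cc1>>O=S(=O)(c1ccc(-c2n([c:2](-[n:9]3cccn3)nc2Cl)-c2c(cc(F)cc2)F)cc1)C.[Cl-:4]`, what is the barrier, and how long are the two changing bonds at the transition state?

Tutor: Faced with these structures, the forecaster thought that C2 was the most electrophilic ring position. It reasoned that the second ring chlorine and the two aryl groups should help carry the incoming negative charge. The forecaster thought that the twisted aryl rings could do this mainly through induction. It still reasoned that the ring would stabilise added charge only modestly. The forecaster concluded that the nitrogen must bond substantially before chloride could leave. It judged that the two partners would give up part of their mutual binding at the saddle point. It expected the imidazole ring to be disturbed there as well, and it expected the barrier to pay for both costs. For the transition state, the forecaster pictured C2-N9 as substantially formed. It pictured C2-Cl4 as clearly stretched beyond its usual length.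

Now the structures as drawn. In the substrate, C2 carries Cl4 and stands between the two ring nitrogens, and in the pyrazolide N9 bears the negative charge. C2-N9 forms and C2-Cl4 breaks, and Cl4 leaves as chloride.

The step is an attack of an anionic nucleophile on an aromatic carbon that carries a halogen.

Both geometries and energies stem from a neural network potential, OrbMol v2.

The scale is gas-phase free energy (Grimme's treatment of low modes, 1 atm and 298 K), from the partners' complex, unless said otherwise.

GFN2-xTB provided both the charges and the Wiberg bond orders.

Let us take your questions in turn, with the height of the climb first. The calculation arrives at a barrier of 15.0 kcal/mol. The blind forecast of 17.0 kcal/mol for the barrier proved 2.0 kcal/mol too high. For the step as a whole, there is a reaction energy of -24.0 kcal/mol, from start to end of the path, with the products together as one complex. The path was traced from one initial conformer.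

Now the lengths, beginning with the new bond to nitrogen. The product has C2-N9 of length 1.40 Å in the path's last minimum. The saddle point has C2-N9 at 2.00 Å at the saddle. The forecast of 1.88 Å for C2-N9 turned out 0.12 Å too short. That same structure carries a C2-N9 bond order of 0.37.

The bond to the leaving chlorine comes next. The reactant shows a C2-Cl4 distance of 1.71 Å at the reactant end of the path. The saddle point carries a C2-Cl4 bond order of 0.95 at the saddle, and its geometry has C2-Cl4 measuring 1.75 Å in the transition state. On the breaking bond, the forecast of 2.10 Å for C2-Cl4 ended up 0.35 Å too long. The potential approximates ωB97M-V/def2-TZVPD. The energy of the saddle point was lowered by three tenths of a kcal/mol, a correction fitted to DFT on like steps.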